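Student: In this cycloaddition of a nitrile oxide to an alkene, how do I follow what happens from the two molecules to the ring?

Start at the reactant end, with both molecules still as drawn. One partner is `CC(=O)[C:7]#[N+:3][O-:5]`. Its carbon C7 carries an acetyl group and is triply bonded to N3, which bears a formal positive charge. N3 is bonded to O5, which bears the formal negative charge. The other partner is `COC(OC)[CH:2]=[CH2:9]`. Here C2 and C9 share a double bond. C9 is the methylene end, and C2 carries the carbon with the two methoxy groups.

Now look at the product, `COC(OC)[C@@H:2]1[C:7](C(C)=O)=[N:3][O:5][CH2:9]1`. It holds a ring made of C2, C7, N3, O5 and C9, five atoms as drawn. Reading the two sides against each other tells you what has to happen. C7-C2 forms, and O5-C9 forms. C7-N3 drops to a double bond, and C2-C9 drops to a single bond. The acetyl group stays on C7, and the carbon with the two methoxy groups stays on C2, next to C7 in the ring.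

That leaves three questions which the drawings cannot answer. Is there any stop along the way? Where on the path does the transition state lie? How high is it?

On the matter of stops, the path has a single stage.

Two conventions are needed for what comes next. For the energies, the level is B3LYP-D3(BJ)/def2-SVP in the gas phase and the energies are given in electronic energy, unless something else is named; a barrier is counted from the complex of the two partners. For the bonding, the charges are IAO charges and the bond orders are of Wiberg's kind, in the IAO basis.

Now walk along the path and keep your eye on the two gaps that must close, the one between C7 and C2 and the one between O5 and C9. In the computed path, 26% into the stretch of the path in which the bonds change, the electronic energy at B3LYP-D3(BJ)/def2-SVP in the gas phase stands at 13.8 kcal/mol above the complex of the two partners; C7-C2 is 2.31 Å long (bond order 0.20), O5-C9 is 2.49 Å long (0.14).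

Where is the top? According to the calculation, the transition state comes at 31% of the stretch of the path in which the bonds change, and judged by how far the bond changes have come, the transition state is early. The height of that top comes out as a barrier of 14.0 kcal/mol in electronic energy above the complex of the two partners at B3LYP-D3(BJ)/def2-SVP in the gas phase. A second treatment on the same geometries yields a barrier of 16.3 kcal/mol in electronic energy above the complex of the two partners at ωB97M-V/def2-TZVP//B3LYP-D3(BJ)/def2-SVP in the gas phase.

You may also ask at which place each new bond reaches its midpoint. For the carbon-carbon bond, C7-C2 is half changed at 47% of the stretch of the path in which the bonds change. For the bond from oxygen to the methylene end, O5-C9 is half changed at 57% of that stretch.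

Finally, move on toward the product end and look at the same two distances again, and at the energy relative to the starting complex. There, 73% into the stretch of the path in which the bonds change, the electronic energy at B3LYP-D3(BJ)/def2-SVP in the gas phase stands at 8.1 kcal/mol below the complex of the two partners; C7-C2 is 1.71 Å long (bond order 0.84), O5-C9 is 2.00 Å long (0.63).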